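How high is the barrier of this step, and is there just one number for it?

Here is the step as drawn: `C[C:4](C)=[S+:5][O-:6].C[C:3]#[C:8]Br>>C[C:4]1(C)[S:5][O:6][C:8](Br)=[C:3]1C`. C4 carries two methyl groups and a double bond to S5, and S5 bears O6 with its negative charge. In the other partner, C3 carries a methyl group, C8 carries a bromine, and a triple bond joins the two. The new bonds are C4-C3 and O6-C8, which close a five-membered ring through S5. C4-S5 is double on the left and single on the right, while C3-C8 is triple on the left and double on the right.

As drawn, from left to right, this step is a 1,3-dipolar cycloaddition of a sulfine (a thiocarbonyl oxide) to an alkyne.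

From the structures, the methyl groups on C4 and C3 should impede the approach at the carbon end. The forecaster reasoned that the linear triple bond would have to bend. It judged the sulfine to be a stabilised dipole of no great reactivity. It thought the bromine on C8 should polarise the triple bond and ease the attack of O6 slightly. For the overall energy change, the forecaster reasoned that trading multiple-bond components for two new single bonds would pay off strongly. It expected the weak sulfur-oxygen bond and the ring double bond of the product to give part of that back.

Now for the numbers, and they need a convention. What follows is electronic energy at ωB97M-V/def2-TZVP on geometries from B3LYP-D3(BJ)/def2-SVP in the gas phase wherever nothing else is named, with each barrier counted from the separated molecules. The step has a 26.4 kcal/mol barrier in electronic energy above the separated molecules at ωB97M-V/def2-TZVP//B3LYP-D3(BJ)/def2-SVP in the gas phase. The blind forecast of 23.0 kcal/mol for the barrier in electronic energy above the separated molecules at ωB97M-V/def2-TZVP//B3LYP-D3(BJ)/def2-SVP in the gas phase was 3.4 kcal/mol too low.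

That brings us to the second half of your question, since one saddle point can be quoted at several levels. Side by side, with the saddle point and the minima on both sides kept as optimised at B3LYP-D3(BJ)/def2-SVP, the barrier in electronic energy above the separated molecules in the gas phase comes to 16.9 kcal/mol at B3LYP-D3(BJ)/def2-SVP, 25.5 kcal/mol at B3LYP/6-31G(d), 16.1 kcal/mol at B3LYP-D3(BJ)/6-31G(d) and 26.4 kcal/mol at ωB97M-V/def2-TZVP. Take one comparison: set against B3LYP-D3(BJ)/def2-SVP, B3LYP/6-31G(d)//B3LYP-D3(BJ)/def2-SVP raises the barrier, counted from the separated molecules, by 8.6 kcal/mol, both in electronic energy in the gas phase. Next, set against B3LYP-D3(BJ)/def2-SVP, B3LYP-D3(BJ)/6-31G(d)//B3LYP-D3(BJ)/def2-SVP moves the barrier, counted from the separated molecules, by 0.8 kcal/mol, which counts as about the same, both in electronic energy in the gas phase.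

Finally, consider where the step leads. The step shows a reaction energy of -46.8 kcal/mol in electronic energy between the minima at the two ends of the path at ωB97M-V/def2-TZVP//B3LYP-D3(BJ)/def2-SVP in the gas phase. The calculation gives a reaction energy of -54.7 kcal/mol in electronic energy between the minima at the two ends of the path at B3LYP-D3(BJ)/def2-SVP in the gas phase. The comparison of the two sides yields a reaction energy of -50.3 kcal/mol in electronic energy between the separate, relaxed molecules of the two sides at ωB97M-V/def2-TZVP//B3LYP-D3(BJ)/def2-SVP in the gas phase. The blind forecast of -35.0 kcal/mol for the reaction energy in electronic energy between the separate, relaxed molecules of the two sides at ωB97M-V/def2-TZVP//B3LYP-D3(BJ)/def2-SVP in the gas phase was 15.3 kcal/mol too high.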